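`CC/[C:2]([N:6]=[N+:3]=[N-:7])=[N:9]\C`

N9-N7 forms: that is the one new bond to make here, and nothing has to break outright. The remaining changes are changes of bond order along the same atoms: C2-N6 gains double-bond character, and N9-C2 and N6-N3 each drop to a single bond. The whole step in one line, for my own reference: `CC/[C:2]([N:6]=[N+:3]=[N-:7])=[N:9]\C>>CC[c:2]1[n:6][n:3][n:7][n:9]1C`.

Start from the reactant, `CC/C(N=[N+]=[N-])=N\C`, which with labels is `CC/[C:2]([N:6]=[N+:3]=[N-:7])=[N:9]\C`. C2 carries three things: an ethyl group, the azide chain through N6, and the double bond to N9. Besides C2, N9 carries just a methyl group. The azide chain runs N6, N3, N7, with the formal plus charge on N3 and the formal minus charge on N7. N7 is the tip of that chain. N7 and N9 are the two ends of the open sequence N9, C2, N6, N3, N7, so joining them closes a ring. This is one molecule reorganising: the same atoms stand on both sides, with no partner coming in and nothing leaving.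

The product is `CCc1nnnn1C`, which with labels is `CC[c:2]1[n:6][n:3][n:7][n:9]1C`. It is a tetrazole, a five-membered ring of one carbon and four nitrogens. Going round it, the atoms are C2, N6, N3, N7, N9, and back to C2. The ethyl group stays on C2, which is now the ring carbon. The methyl group stays on N9, which is now a ring nitrogen bonded to both C2 and N7. C2 and N9 stay bonded, so the two groups end up on neighbouring ring atoms. The drawn product carries no formal charges.

34 reactions that we have computed ourselves make up a card of this reaction's class: each, as drawn, an azide-tetrazole ring closure, each with a path that joins its two ends; all of them start from an N-methylimidoyl azide. At ωB97M-V/def2-TZVP//B3LYP-D3(BJ)/def2-SVP in the gas phase, all energies are electronic; a barrier counts from the minimum at the reactant end of the path. The card's median barrier is 13.8 kcal/mol, and eight of ten of its barriers lie between 13.6 kcal/mol and 14.0 kcal/mol. The card's test on itself: each member is left out in turn and given the median of the others; the mean absolute error is 0.2 kcal/mol, and 100% of the estimates lie within two kcal/mol. The card's estimate for this reaction, made without it, comes to 13.8 kcal/mol. Calculated, the barrier is 13.8 kcal/mol. That lies inside the span of the card's middle eight tenths. The estimate came out exactly right, to the tenth; the card's mean error is 0.2 kcal/mol. At the saddle point, for N9-N7 the card's middle eight tenths run from 2.18 Å to 2.20 Å, the card's estimate is 2.19 Å, the calculated length 2.18 Å. By how far its bonds have changed, this is an early transition state.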